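Start with the bonds in `C[Si](C)(C)[CH:5]=[N+:2]=[N-:7].C[C:4]#[C:6]C(F)F>>C[Si](C)(C)[C@H:5]1[N:2]=[N:7][C:6](C(F)F)=[C:4]1C`: C5-C4 and N7-C6 have to form, and these two new bonds close a ring of five atoms. As drawn, nothing breaks outright. C5-N2 drops to a single bond, and the triple bond C4-C6 becomes a double bond. What sits where? The partner `C[C:4]#[C:6]C(F)F` carries a methyl group on C4 and a difluoromethyl group on C6, and you keep that partner throughout.

The one thing you change is the group on C5. In `C[Si](C)(C)[CH:5]=[N+:2]=[N-:7]` that group is trimethylsilyl, and in `COc1ccc([CH:5]=[N+:2]=[N-:7])cc1` it is 4-methoxyphenyl. Notice where that puts it: directly on an atom that gains a bond, the new bond there being C5-C4.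

What do you want to know? Does the barrier move when you swap the group? Does the charge on the carbon carrying it respond, and does anything reach the nitrogen at the other forming bond? Where does the step end?

Take the barrier, and note one convention: unless something else is named, barriers are counted from the complex of the two partners and given in electronic energy, in the gas phase, at ωB97M-V/def2-TZVP//B3LYP-D3(BJ)/def2-SVP. In the calculation, going from the trimethylsilyl member to the 4-methoxyphenyl member lowers the barrier in electronic energy above the complex of the two partners at ωB97M-V/def2-TZVP//B3LYP-D3(BJ)/def2-SVP in the gas phase by 1.3 kcal/mol, from 21.7 kcal/mol to 20.4 kcal/mol.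

Now look at each transition state, with one more convention: by bond order is meant the Wiberg bond order in the IAO basis, by charge the IAO charge, at B3LYP-D3(BJ)/def2-SVP. Where do the two saddle points stand on the path? The transition state is early in both members. Compare them next: the two members are about the same in the mean share of their change in bond order that the two forming bonds have made, the charge on C4, the charge on C6 and the synchronicity, all at the transition state.

What differs, then? Go to the atom that carries the group: the charge on C5 at the transition state of the 4-methoxyphenyl member, -0.12 e, is more positive than that at the transition state of the trimethylsilyl member, -0.42 e. Then look at the nitrogen at the other forming bond, where the calculation has -0.11 e on N7 at the transition state of the trimethylsilyl member beside -0.09 e on N7 at the transition state of the 4-methoxyphenyl member.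

And where does the step end? The reaction energy in electronic energy between the minima at the two ends of the path at ωB97M-V/def2-TZVP//B3LYP-D3(BJ)/def2-SVP in the gas phase for the trimethylsilyl member, -54.7 kcal/mol, is lower than that for the 4-methoxyphenyl member, -49.3 kcal/mol.

One further pair of barriers closes the case. The trimethylsilyl member has a 20.2 kcal/mol barrier in electronic energy above the complex of the two partners at B3LYP-D3(BJ)/def2-SVP in the gas phase for the trimethylsilyl member. The 4-methoxyphenyl member has a 19.4 kcal/mol barrier in electronic energy above the complex of the two partners at B3LYP-D3(BJ)/def2-SVP in the gas phase for the 4-methoxyphenyl member.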